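`O=C1CC[N+:6](=[CH2:1])[N-:5]1.C[C:7]#[C:4]CO`

Two new bonds have to be made, C1-C7 and N5-C4, in the reaction as drawn: `O=C1CC[N+:6](=[CH2:1])[N-:5]1.C[C:7]#[C:4]CO>>C[C:7]1=[C:4](CO)[N:5]2C(=O)CC[N:6]2[CH2:1]1`. Nothing is drawn as breaking outright, but C1-N6 drops to a single bond, and C7-C4, the triple bond of the alkyne, becomes the double bond of the new ring.

Start with the first partner, `[CH2:1]=[N+:6]1CCC(=O)[N-:5]1`: a five-membered ring holding a carbonyl group and two nitrogens side by side. N6 carries the formal plus charge and the methylene end, C1; N5 carries the formal minus charge and is bonded to the carbonyl carbon. The second partner, `C[C:7]#[C:4]CO`, is a small alkyne with a methyl group on C7 and a hydroxymethyl group on C4. C1 has to join C7 and N5 has to join C4, so a ring closes through N6. The product, `CC1=C(CO)N2C(=O)CCN2C1`, holds two five-membered rings that share the nitrogen-nitrogen bond, with the carbonyl group in one and the carbon-carbon double bond, carrying the methyl and hydroxymethyl groups, in the other. As drawn, from left to right, this step is a 1,3-dipolar cycloaddition of an azomethine imine to an alkyne.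

Anyone planning this step has questions about the top of the climb and about the two new bonds. For the numbers, unless something else is named, barriers are counted from the complex of the two partners and given in electronic energy, in the gas phase, at B3LYP-D3(BJ)/def2-SVP. Bond orders are Wiberg bond orders in the IAO basis.

Where on the way does the transition state lie? The transition state is reached at 33% of the stretch of the path in which the bonds change. Look there at C1-C7 and N5-C4: at 33% of the stretch of the path in which the bonds change, the electronic energy at B3LYP-D3(BJ)/def2-SVP in the gas phase is 13.9 kcal/mol above the complex of the two partners, with C1-C7 at 2.15 Å (bond order 0.35), N5-C4 at 2.37 Å (0.21). And by bond order, how far have the two new bonds come at that point? The two forming bonds have made 27% of their change in bond order at the transition state, on average: by that measure (under 40% early, over 60% late) it is early; where it lies on the way, in per cent of the stretch, is another measure.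

How high is the climb to that point? The calculation gives a barrier of 13.9 kcal/mol at B3LYP-D3(BJ)/def2-SVP in the gas phase, in electronic energy, above the complex of the two partners. Right beside it, a second calculation has a barrier of 16.7 kcal/mol at ωB97M-V/def2-TZVP//B3LYP-D3(BJ)/def2-SVP in the gas phase, in electronic energy, above the complex of the two partners.

Do C1-C7 and N5-C4 change together, or one after the other? Along the path N5-C4 lags behind C1-C7. C1-C7 is half changed at 42% of the stretch of the path in which the bonds change, and N5-C4 is half changed at 62% of that stretch.

C1 and C7 are the methylene end and the methyl-bearing alkyne carbon; N5 and C4 are the ring nitrogen with the minus charge and the alkyne carbon bearing the hydroxymethyl group. Look once more at C1-C7 and N5-C4: at 74% of the stretch of the path in which the bonds change, the electronic energy at B3LYP-D3(BJ)/def2-SVP in the gas phase is 12.1 kcal/mol below the complex of the two partners, with C1-C7 at 1.58 Å (bond order 0.92), N5-C4 at 1.90 Å (0.68). The point at 74% of that stretch is not the path's end: its energy stands 40.7 kcal/mol above the minimum at the product end of the path. The calculation finds a reaction energy of -52.8 kcal/mol at B3LYP-D3(BJ)/def2-SVP in the gas phase, in electronic energy, between the minima at the two ends of the path.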